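Problem: take the fragmentation `C=NNC[CH2:7][CH2:6][NH2:8]>>[NH2+:8]=[CH-:6].C=NNC[CH3:7]`. How high is the barrier above the reactant, and at the transition state, which has come further in bond order, the breaking C6-C7 or the forming C7-H6? Give the answer in the following convention. The energies are electronic energies at B3LYP-D3/TZVP in the gas phase, each side as the set optimised it, each molecule on its own: the energies and the saddle point come from the RGD1 data set, which assigned the saddle point to this reaction with a trained classifier and reports no path followed from it at a DFT level. Ours are the bond orders (Wiberg, IAO basis) and the IAO charges, at B3LYP-D3(BJ)/def2-SVP on the set's geometries.

Solution, reading the structures. The reactant `C=NNC[CH2:7][CH2:6][NH2:8]` is a chain that carries an amino group N8 on its terminal carbon C6, and C6 is bonded to the methylene carbon C7. On the product side there are two molecules: `C=NNC[CH3:7]`, where C7 is a methyl carbon that holds the former H6, and the small fragment `[CH-:6]=[NH2+:8]`, which keeps only C6 and N8 as heavy atoms. So C6-C7 breaks, C6-H6 breaks and C7-H6 forms. H6 sits on C6 in the reactant and on the neighbouring C7 in the product, so the reacting atoms C6, C7 and H6 make a ring of three atoms at the transition state.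

What does that triangle look like? The optimised saddle point has lengths of 1.49 Å for C7-H6 and 1.19 Å for C6-H6 and 2.32 Å for C6-C7 at the transition state. Where does H6 sit between its two carbons? C6-H6 at the transition state, 1.19 Å, is shorter than C7-H6, 1.49 Å.

How far has each changing bond come? In bond order, C6-C7 stands at 47% of its change in bond order at the transition state, and C7-H6 stands at 29% of its change in bond order. That answers the second part of the problem: C6-C7 is further along than C7-H6 at the transition state. For the other breaking bond, C6-H6 stands at 29% of its change in bond order at the transition state. What about the three as a group? Here on average the three forming and breaking bonds stand at 35% of their change in bond order, and the transition state is early.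

C6-N8 is drawn single in the reactant and double in the small fragment, so how much of that shows at the saddle point? The calculation finds a C6-N8 bond order of 1.36 at the transition state.

How high is the climb? Computed for this step is a barrier above the reactant that comes to 78.4 kcal/mol. How do the two sides compare? The step has a 55.6 kcal/mol reaction energy. For the way back there is a 22.8 kcal/mol reverse barrier above the separate products.

In short: a barrier of 78.4 kcal/mol above the reactant at B3LYP-D3/TZVP; C6-C7 further along than C7-H6 at the transition state.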